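The step starts from this complex: `[Rh+2:2]<-1<-2<-3<-4([O:1]C(=[O:6])C)(<-[n:3]5n(c(=O)c(N(CC)CC)c(-c6ccn(n6)C)c5-c5[cH:5]cccc5)C)<-[c]5([c]4([c]3([c-]2(C)[c]15C)C)C)C>>[Rh+2:2]1<-2<-3<-4<-5(<-[O:1]=C(C)[OH:6])(<-[c]6([c]2(C)[c]5(C)[c-]4(C)[c]63C)C)<-[n:3]2c(-c3[c:5]1cccc3)c(-c1nn(cc1)C)c(N(CC)CC)c(=O)n2C`. The neural network potential OrbMol v2 gave the energies and geometries. From the methyl on the pyrazole ring, the path runs through that ring to a six-membered ring with two adjacent nitrogens, which also bears a carbonyl, a diethylamino group and a phenyl ring. The phenyl ring sits on the carbon beside N3, its ortho carbon C5 holds H5, and N3 leads on to Rh2. Arrows mark ligand atoms that lend electrons to the metal, and neighbouring carbons with arrows are held side-on as one unit. At the start Rh2 bears pentamethylcyclopentadienyl and acetate, with O1 as the acetate oxygen on the metal and O6 as its carbonyl oxygen. At the start C5 is within reach of Rh2, a contact that is not drawn. The drawing shows a metalation of an aromatic carbon by rhodium, with the proton passed to a bound carboxylate. In the drawing Rh2-C5 and H5-O6 form while C5-H5 breaks, and a five-membered ring through Rh2, N3 and C5 results. Only this step of the cycle was calculated.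

Given the structures, the kind of step and a remark on the starting form, and no number, the forecaster reasoned that the electron-rich ring of five methylated carbons kept the cationic rhodium soft and able to take C5, while N3 held the aryl group ready for a five-membered metallacycle with little reorganisation. It judged that, with C5 already touching Rh2, the cost of bringing the arene to the metal and opening the acetate was largely paid, leaving an ambiphilic transfer in which O6 pulled H5 through a six-membered arrangement while the metal kept hold of C5. It therefore looked for a modest barrier, adding only slightly for the congested diethylamino and pyrazolyl groups, which lay away from the metal, and giving little weight to the extra acidity that the electron-poor ring lent the aryl hydrogen. For the energy change it weighed strong rhodium-aryl and oxygen-hydrogen bonds against the lost carbon-hydrogen bond and the strong rhodium-oxygen bond to anionic acetate, and it saw neutral acetic acid, held through O1, losing some charge stabilisation in the gas phase. It reckoned the step near thermoneutral, with chelation tipping the balance slightly downhill. At the saddle point it pictured the metal-carbon bond almost fully formed, the metal engaging early, and the carbon-hydrogen bond clearly stretched, with the proton roughly midway to O6.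

In the calculation, the forming metal-carbon bond comes first. Rh2-C5 is 2.57 Å before the step, 2.21 Å at the saddle and 2.02 Å after the step. The guess for Rh2-C5 at the saddle, 2.17 Å, came out 0.04 Å too short. C5-H5 is 1.08 Å before the step and 1.35 Å at the saddle. For C5-H5 at the transition state the guess was 1.36 Å, 0.01 Å too long. H5-O6 moves from 1.29 Å in the transition state to 0.98 Å after the step. The angle C5-H5-O6 measures 169° at the saddle. The remaining geometry around the metal follows. Rh2-O1 goes from 2.06 Å through 2.11 Å at the transition state to 2.18 Å. Before the step Rh2-N3 is 2.13 Å, at the saddle point 2.14 Å, after the step 2.13 Å. At the transition state the angle O1-Rh2-C5 comes to 99°. The angle N3-Rh2-C5 goes from 75° in the transition structure to 77° after the step.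

The energies come last. The system is a cation with one charge, treated without a counterion. OrbMol v2 approximates ωB97M-V/def2-TZVPD, and a small network taught at this level on like steps corrected the electronic energies. Zero-point energy is left out of the electronic energies, while a hydrogen moves in this step. Gas-phase electronic energy is meant, measured from the starting form. The step climbs over a barrier of 10.3 kcal/mol. The barrier comes from a single starting conformer. The barrier counts from the form with one free carboxylate arm, not from the chelate. The guess for the barrier, 9.0 kcal/mol, ended up 1.3 kcal/mol too low. Counted from the start, the final form is 7.3 kcal/mol lower, which leaves 17.6 kcal/mol for the reverse step. The guess for end minus start, -2.0 kcal/mol, was 5.3 kcal/mol too high.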